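The forecaster thought at once of a carbon substituent that would have to shift from one nitrogen to its neighbour. Let us put the two drawings side by side on the board. The reactant is `C=[C:8](N)/[N+:2]([O-])=[N:3]/C`, and in it C8 is bonded to N2, the nitrogen with the formal positive charge and the oxide oxygen. N2 is doubly bonded to N3, and N3 bears the methyl group. The product is `C=[C:8](N)[N:3](C)[N:2]=O`, where C8 sits on N3, N2-N3 has dropped to a single bond and N2 is doubly bonded to oxygen. Between these two drawings N3-C8 forms and C8-N2 breaks. The three reacting atoms make a three-membered ring at the saddle point, and C8 keeps its methylene and amino groups on both sides.

Now the reasoning from the structures alone. The forecaster pictured C8 bridging both nitrogens at the transition state. It reasoned that the migrating carbon could not bond well to two nitrogens held so close to one another, so the climb was expected to be costly. The forecaster argued that the methylene and amino groups on C8 could stabilise a partly detached carbon, and it thought that this would soften the cost somewhat. The forecaster judged the two sides to be close in energy, so it expected a balanced, central transition state. Both changing bonds should then be stretched to much the same length, and the breaking one was guessed to be a little shorter than the forming one.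

Next we turn to the geometry of the calculation. We find that C8-N2 at the transition state, 1.81 Å, is shorter than N3-C8, 1.94 Å. For what sits in those two contacts we need a convention: bond orders are Wiberg bond orders in the IAO basis and charges are IAO charges, at B3LYP-D3(BJ)/def2-SVP on the data set's geometries. On that footing the calculation gives a bond order of 0.35 for N3-C8 at the transition state and a bond order of 0.43 for C8-N2. On how much of each change is made: N3-C8 has made 34% of its change in bond order, and C8-N2 has made 53% of its change in bond order. For the pair as a whole, on average the two forming and breaking bonds stand at 43% of their change in bond order. The three ring atoms carry, by the calculation, a charge of 0.19 e on N2, a charge of 0.25 e on C8 and a charge of -0.21 e on N3.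

How high does this three-membered arrangement stand? Before any energy goes on the board we fix the convention: barriers are counted from the reactant as the data set optimised it on its own; unless something else is named they are given in electronic energy, in the gas phase, at B3LYP-D3/TZVP. The energies are the RGD1 data set's own, at B3LYP-D3/TZVP; the set assigned the saddle point to this reaction with a trained classifier and reports no path followed from it at a DFT level; bond orders and charges are ours, at B3LYP-D3(BJ)/def2-SVP on the data set's geometries. The calculation gives a barrier of 50.0 kcal/mol in electronic energy at B3LYP-D3/TZVP in the gas phase (above the reactant as the data set optimised it on its own). For the balance between the two drawings it gives a reaction energy of -8.4 kcal/mol in electronic energy at B3LYP-D3/TZVP in the gas phase (between the molecules of the two sides, each as the data set optimised it on its own). At this level the calculation puts the product further below the reactant than the forecast of two sides close in energy suggested. For the way back it gives a 58.4 kcal/mol reverse barrier in electronic energy at B3LYP-D3/TZVP in the gas phase (above the product as the data set optimised it on its own).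

Now we go through the verdicts item by item. On the look of the saddle point: the blind forecast that the transition state would be central holds: this is a central transition state. On the forming bond: the blind forecast of 1.98 Å for N3-C8 at the transition state came out 0.04 Å too long, which counts as a hit. On the breaking bond: the forecast of 1.92 Å for C8-N2 came out 0.11 Å too long, which counts as a hit. On the height: the blind forecast of 40.0 kcal/mol for the barrier in electronic energy at B3LYP-D3/TZVP in the gas phase (above the reactant as the data set optimised it on its own) came out 10.0 kcal/mol too low.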